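I start from the drawing: `C1C[N+:3]([O-:9])=[CH:4]C1.CCOC(=O)C[C:8]#[CH:1]>>CCOC(=O)C[C:8]1=[CH:1][C@@H:4]2CCC[N:3]2[O:9]1`. The forecaster pictured C4, N3 and O9 as a three-atom unit and C8 with C1 as a two-atom unit. As drawn, from left to right, this step is a 1,3-dipolar cycloaddition of a nitrone to an alkyne. Partner A is `[O-:9][N+:3]1=[CH:4]CCC1`, which bears N3, C4 and O9, and partner B is `[CH:1]#[C:8]CC(=O)OCC`, which bears C1 and C8.

I read the drawing once more and commit to it. Two bonds form, C4-C1 and O9-C8. C4-N3 drops to a single bond. C1-C8 is drawn triple on the left and double on the right. C1 is the terminal alkyne carbon and still carries its hydrogen. C8 is the internal alkyne carbon and carries the methylene that leads to the ester group. Partner A already holds a five-membered ring. The product holds a second one fused to it. That settles the connectivity, and I move on.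

Now the forecaster's reasoning, one step at a time. The forecaster reasoned that the terminal carbon C1 would carry the larger orbital coefficient and would be the more open site. It concluded that C4-C1 should be the more developed bond at the transition state. The forecaster expected the step to be strongly exergonic. It reasoned that the transition state should therefore sit early. Both forming bonds should be long there, with the carbon-carbon bond noticeably shorter than the carbon-oxygen bond. The energy came next. The forecaster reasoned that the methylene would insulate the ester group from the alkyne. It concluded that this group would neither strongly activate nor strongly deactivate the triple bond. The forecaster thought the electronic barrier would be moderate. It reasoned that bringing two molecules together would put a free-energy penalty on top. It inferred a value for the free-energy barrier from those two contributions.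

Now the calculation, item by item. I take the carbon side of the new ring to begin with. The saddle point has a C4-C1 distance of 2.16 Å at the transition state. The forecast of 2.20 Å for C4-C1 is 0.04 Å longer than the calculated value and counts as a hit.

Next the oxygen side. The optimised structure has an O9-C8 distance of 2.11 Å. On this distance, the forecast of 2.35 Å for O9-C8 is 0.24 Å longer than the calculated value. For scale, I set beside them a C4-C1 distance of 1.51 Å at the product end of the path and an O9-C8 distance of 1.37 Å.

How far have the bonds come? I need a scale for that. Here the charges are IAO charges and the bond orders are of Wiberg's kind, in the IAO basis, at B3LYP-D3(BJ)/def2-SVP. The bonds of the old framework stand at a bond order of 1.36 for C4-N3 at the transition state, a bond order of 2.49 for C1-C8 and a bond order of 1.23 for O9-N3. C4-C1 has made 36% of its change in bond order. O9-C8 has made 29% of its change in bond order. On average the two forming bonds stand at 32% of their change in bond order. The calculation also assigns a synchronicity of 0.89 at the transition state. On where the saddle point stands along the path, the blind forecast that the transition state would be early holds: the transition state is early.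

Which way does charge move? I look at the frontier orbitals. Partner A has the HOMO of partner A at -5.8 eV at B3LYP-D3(BJ)/def2-SVP and the LUMO of partner A at -0.4 eV at B3LYP-D3(BJ)/def2-SVP. Partner B has the HOMO of partner B at -7.5 eV at B3LYP-D3(BJ)/def2-SVP and the LUMO of partner B at 0.1 eV at B3LYP-D3(BJ)/def2-SVP. The gap from the HOMO of partner A to the LUMO of partner B at B3LYP-D3(BJ)/def2-SVP, 5.9 eV, is smaller than the gap from the HOMO of partner B to the LUMO of partner A at B3LYP-D3(BJ)/def2-SVP, 7.0 eV. Then the charge itself: partner A has given up 0.05 e of charge at the transition state, and partner B has taken up 0.05 e of charge at the transition state. At the oxygen I find O9 with a charge of -0.54 e at the reactant end of the path, then O9 with a charge of -0.44 e at the transition state.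

Now the energies. Energies are given in free energy (harmonic, 1 M) at ωB97M-V/def2-TZVP//B3LYP-D3(BJ)/def2-SVP in the gas phase and a barrier is counted from the separated molecules, unless something else is named. I begin with the price of bending each partner into shape. The electronic distortion energy of partner A at B3LYP-D3(BJ)/def2-SVP in the gas phase, 14.1 kcal/mol, is larger than that of partner B, 10.9 kcal/mol. The 14.1 kcal/mol of electronic energy to distort partner A, the 10.9 kcal/mol of electronic energy to distort partner B and the electronic interaction energy of -21.1 kcal/mol between them add up to the barrier of 3.9 kcal/mol in electronic energy above the separated molecules at B3LYP-D3(BJ)/def2-SVP in the gas phase.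

The whole step comes with a -38.3 kcal/mol reaction energy between the separate, relaxed molecules of the two sides, in free energy (harmonic, 1 M) at ωB97M-V/def2-TZVP//B3LYP-D3(BJ)/def2-SVP in the gas phase.

Last comes the climb itself, in free energy. On the geometries optimised at B3LYP-D3(BJ)/def2-SVP, the saddle point's and those of the minima on both sides, the barrier in free energy (harmonic, 1 M) above the separated molecules in the gas phase comes to 16.5 kcal/mol at B3LYP-D3(BJ)/def2-SVP, 23.8 kcal/mol at B3LYP/6-31G(d), 23.0 kcal/mol at ωB97X-D/6-311+G(d,p), 24.6 kcal/mol at ωB97X-D/def2-TZVP and 21.6 kcal/mol at ωB97M-V/def2-TZVP. The blind forecast of 25.0 kcal/mol for the barrier in free energy (harmonic, 1 M) above the separated molecules at ωB97M-V/def2-TZVP//B3LYP-D3(BJ)/def2-SVP in the gas phase lies 3.4 kcal/mol over the calculated value.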